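In `CO[B:9](OC)[CH2:5]/[CH:1]=[CH:4]/c1ccc(Cl)cc1>>CO[B:9](OC)[C@@H:4](c1ccc(Cl)cc1)[CH:1]=[CH2:5]`, the bond to be made is B9-C4 and the bond to be broken is B9-C5. As drawn, from left to right, this step is a 1,3-borotropic shift of an allylboron compound.

What does the reactant hold? Boron B9 carries two methoxy groups and one carbon, the methylene C5. From C5 the chain runs to C1, a carbon with one hydrogen, and C1 is joined by a double bond to C4, which also has one hydrogen. C4 bears a phenyl ring with a chlorine atom para to the point of attachment. As drawn, the double bond is trans: C5 and the aryl ring stand on opposite sides of it. The molecule has no stereocentre and no formal charge.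

Is anything added or removed in the step? Reactant and product hold the same atoms and are isomers.

Where does the boron go? B9 stands on C5 in the reactant and on C4 in the product, at the other end of the three-carbon unit C5, C1, C4. It keeps both methoxy groups and is bonded to three atoms in each structure.

What becomes of the carbon chain? C5-C1, a single bond in the reactant, rises to a double bond. C1-C4 drops to a single bond.

What is new in the product? A terminal vinyl group now stands on C4, with C5 as its methylene end. C4 bears hydrogen, B9, the aryl ring and C1. These four groups differ, making C4 a stereocentre, drawn as one configuration.

Geometries from B3LYP-D3(BJ)/def2-SVP; on them electronic energies in the gas phase, barriers from the reactant at its lowest located minimum. This step's barrier reads 42.8 kcal/mol at B3LYP-D3(BJ)/def2-SVP and 44.9 kcal/mol at B3LYP-D3(BJ)/def2-TZVP, a move by +2.1 kcal/mol. The 47 steps of its class computed alike show +2.2 kcal/mol in the median for that change, eight of ten between +1.4 kcal/mol and +2.6 kcal/mol: this step lies inside that span. The barrier at B3LYP-D3(BJ)/def2-SVP with the class's median added came within 0.8 kcal/mol of the barrier at B3LYP-D3(BJ)/def2-TZVP in eight of ten or more of these steps: allow for as much on a next step of the class. For this step too the sum came within the allowance: 45.0 kcal/mol, 0.1 kcal/mol from its barrier at B3LYP-D3(BJ)/def2-TZVP.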